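Two molecules meet in `O=[CH:7]O.C[C:9](O)=[C:4](C)C>>C[C:9](O)([C:7](=O)O)[CH:4](C)C`. Which groups sit on the reacting atoms? In formic acid, C7 carries a carbonyl oxygen, a hydroxyl group and H7. In the enol, C9 carries a hydroxyl group and a methyl group, and C4, at the other end of the double bond, carries two methyl groups. The class of this step gathers steps that start from two molecules, drawn from a public data set and recomputed alike, in each of which, as here, a carbon-carbon bond forms, a carbon-hydrogen bond forms, a carbon-hydrogen bond breaks and a carbon-carbon double bond becomes a single bond. Membership goes by the changing bonds and by which of them share an atom, not by what else the molecules bear; the largest member has 10 non-hydrogen atoms.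

Which bonds change, and between which atoms? The C7-H7 bond of formic acid breaks, and its two atoms go to the two ends of the enol's double bond. C7 goes to C9, the carbon with the hydroxyl group, and the new bond C9-C7 forms. H7 goes to C4, the carbon with the two methyl groups, and the new bond C4-H7 forms. C9-C4 drops to a single bond. At the saddle point, C4, C9, C7 and H7 form a ring of four atoms.

What is new in the product? A carboxylic acid group now stands on C9, which keeps its hydroxyl group and thereby becomes the carbon of a hydroxy acid, and C4 now bears the former H7 beside its two methyl groups.

On geometries from B3LYP-D3(BJ)/def2-SVP throughout: electronic energies in the gas phase, with barriers from the separated molecules. 54.8 kcal/mol at B3LYP-D3(BJ)/def2-SVP, 56.0 kcal/mol at ωB97M-V/def2-TZVP: this step's barrier moves by +1.2 kcal/mol between the two. Its class, 86 steps computed alike, has a median of +3.6 kcal/mol for that change, with eight of ten from +1.1 kcal/mol to +5.8 kcal/mol: this step lies inside that span. The rule to carry over to a next step of this class computed alike: barrier at B3LYP-D3(BJ)/def2-SVP plus the class's median gives the barrier at ωB97M-V/def2-TZVP, within 2.5 kcal/mol for eight of ten or more of the steps counted. Left as it stands, this step's 54.8 kcal/mol at B3LYP-D3(BJ)/def2-SVP lies 1.2 kcal/mol from its barrier at ωB97M-V/def2-TZVP; adding the median gives 58.4 kcal/mol and leaves 2.4 kcal/mol: within the allowance; on this step the median added makes the miss larger, not smaller. This step is itself among the 86 steps counted.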